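How high is the barrier to turning the aryl ring about its bond to the ring nitrogen? The drawing gives the fused core with its fluorinated benzene ring: `[c:2]1([F:5])[c:9](-[n:6]2[c:1]3[n:4]c[nH]c3c(=O)n(Cc3ccccc3)[c:10]2=[O:3])[cH:8]ccc1`. The moving part is N6-C9, and a benzyl group sits on the ring nitrogen beyond C10. The step is a rotation around the bond between two aromatic rings, through the plane. Of the four atoms beside the axis, C1 belongs to a fused ring, C10 bears a carbonyl oxygen, C2 bears a fluorine and C8 bears a hydrogen. Energies and coordinates rest on OrbMol v2, a neural network potential. In the flat form C1 lines up with C8, and C10 with C2.

The forecaster began at N6, which sat between the carbonyl carbon C10, with O3 pointing towards the aryl ring, and the fusion carbon C1, which carried the small fused ring. It judged the C1 side somewhat roomier, because the small ring opened its outer angle and held N4 further from the aryl ring than O3. It reasoned that N6 had already shared its lone pair with the carbonyl and the fused ring, which left little electronic reward for flatness, and it took the start to be strongly twisted, perhaps leaning a little from perpendicular towards weak contacts of H8 with O3 or N4. In the flat form it saw F5 pressed against O3, electron-rich atoms with like partial charges, while H8 met the edge at C1 and N4, and it called this a hard passage. It allowed that the angles at N6 and C9 could splay and the rings could buckle to relieve some strain. A lone ortho fluorine pointed to a moderate barrier, well below that of a methyl or chlorine group, yet the carbonyl contact was held to keep it substantial.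

The potential aims to copy ωB97M-V/def2-TZVPD. The path starts at the first minimum and ends at the second minimum. Energies are gas-phase electronic energy, counted from the starting form. The turn demands a climb of 20.8 kcal/mol to the saddle point. The path began from a single starting conformer. The forecast of 15.0 kcal/mol for the barrier turned out 5.8 kcal/mol too low. The end lies at 0.1 kcal/mol against the start, which counts as level. The twist of one ring against the other moves from about 70° through 9° at the saddle to about 70°. For the twist at the start the forecast came to 76°, about 6° too wide. The torsion C1-N6-C9-C2 is 177° in the transition state. At the saddle point the angle N6-C9-C2 comes to 127°; it is 120° in the first minimum and 120° in the second minimum. N6-C9 is 1.43 Å in the first minimum, 1.44 Å at the saddle point and 1.43 Å in the second minimum. Where C1 passes C8, the nearest approach is N4···H8 at 2.12 Å. Where C10 passes C2, the nearest approach is O3···F5 at 2.41 Å. The passage with C1 facing C2 was not computed.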